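Start with what is on the page. `o1[cH:6][cH:9][cH:8][cH:7]1` is furan, a five-membered ring with one oxygen, and the two carbons beside that oxygen, C6 and C7, carry hydrogen alone. `CO/[CH:1]=[CH:5]/C#N` is a substituted alkene: C1 bears a methoxy group, C5 bears a cyano group, each carbon keeps one hydrogen, and the two groups stand trans across the double bond. The methoxy and cyano groups are therefore the two substituents on the carbons that react.

The whole change is `o1[cH:6][cH:9][cH:8][cH:7]1.CO/[CH:1]=[CH:5]/C#N>>CO[C@@H:1]1[C@@H:6]2O[C@@H:7]([CH:8]=[CH:9]2)[C@H:5]1C#N`. Two bonds form, C6-C1 and C7-C5, which ties the methoxy carbon to C6 and the cyano carbon to C7. C1-C5 drops to a single bond. Inside the old furan ring, C6-C9 and C8-C7 drop to single bonds, and C9-C8 rises to a double bond. The ring oxygen ends up as a bridge between C6 and C7.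

Both paths make these same bonds, and at the transition state the reacting atoms form a ring of six atoms on each. They go by different names. The endo path leads to `CO[C@H:1]1[C@H:5](C#N)[C@@H:7]2[CH:8]=[CH:9][C@H:6]1O2`, and the exo path leads to `CO[C@@H:1]1[C@@H:5](C#N)[C@@H:7]2[CH:8]=[CH:9][C@H:6]1O2`. The two products differ in their configuration at C1 and at C5.

The forecaster reasoned that the endo path would place the cyano group beneath the furan ring and the methoxy group outward. The forecaster assumed that the exo path would put them the other way round. It reasoned that the thin cyano group should cost little beneath the ring and that it should gain a small amount of orbital overlap with the furan. It expected that a methoxy group in that spot would meet mild repulsion from the ring carbons and, mistakenly, from the ring oxygen, which in fact lies on the side of the outward group. The forecaster expected that the endo path would have the lower barrier.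

Unless something else is named, an energy here is an electronic energy at ωB97M-V/def2-TZVP on geometries from B3LYP-D3(BJ)/def2-SVP in the gas phase, and a barrier is counted from the separated molecules. The blind forecast that the endo path would have the lower barrier does not hold: the barrier in electronic energy above the separated molecules at ωB97M-V/def2-TZVP//B3LYP-D3(BJ)/def2-SVP in the gas phase on the exo path, 28.2 kcal/mol, and that on the endo path, 27.7 kcal/mol, are about the same.

Next comes the shape of each transition state, the one structure on each path that a synthetic chemist wants to see. Two distances describe it, those of the two bonds being made. The optimised endo structure has C6-C1 at 1.94 Å and C7-C5 at 2.22 Å at the endo transition state. The exo structure shows C6-C1 at 1.90 Å and C7-C5 at 2.27 Å at the exo transition state.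

Now the energies once more, with the two paths side by side. Between them, the barrier in electronic energy above the separated molecules at ωB97M-V/def2-TZVP//B3LYP-D3(BJ)/def2-SVP in the gas phase of the endo path and that of the exo path lie 0.5 kcal/mol apart, which counts as about the same. For this pair, the endo path and the exo path lie too close to name a winner.

What, then, separates the two transition states? Take the distances one bond at a time. At the methoxy carbon, C6-C1 at the endo transition state, 1.94 Å, is longer than that bond at the exo transition state, 1.90 Å. At the cyano carbon, C7-C5 at the exo transition state, 2.27 Å, is longer than that bond at the endo transition state, 2.22 Å.

How far has each path come at this point? By bond order is meant the Wiberg bond order in the IAO basis, at B3LYP-D3(BJ)/def2-SVP. The transition state is central in both paths. Within the exo structure, C6-C1 is further along than C7-C5 at the exo transition state. Setting one path against the other, the two paths are about the same in the share of its change in bond order that C6-C1 has made and the share of its change in bond order that C7-C5 has made, all at the transition state.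

That leaves the products, the two bridged adducts named above. On the product side, the reaction energy in electronic energy between the separate, relaxed molecules of the two sides at ωB97M-V/def2-TZVP//B3LYP-D3(BJ)/def2-SVP in the gas phase on the exo path, -7.4 kcal/mol, and that on the endo path, -7.5 kcal/mol, are about the same. One more pair of barriers remains, taken on the same structures. The barrier in electronic energy above the separated molecules at B3LYP-D3(BJ)/def2-SVP in the gas phase on the exo path, 25.7 kcal/mol, and that on the endo path, 24.9 kcal/mol, are about the same.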